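When an allyl chain moves from oxygen to sulfur and attaches by its other end, which bond runs ahead, the one being made or the one being lost? The step is drawn as `C[S@@:9](=O)[O:5][CH2:8][C:1](Oc1ccccc1)=[CH2:2]>>C[S@:9](=O)([CH2:2][C:1](Oc1ccccc1)=[CH2:8])=[O:5]`. The step drawn here, read from left to right, is a [2,3] rearrangement of an allyl sulfinate to an allyl sulfone. In the reactant, S9 carries a methyl group and a terminal oxygen and is tied through O5 to the methylene carbon C8. C8 is joined to C1, which bears the phenoxy group and a double bond to the methylene end C2. As drawn, C2-S9 forms and C8-O5 breaks. C1-C8 gains double-bond character, C2-C1 drops to a single bond and O5-S9 rises to a double bond. At the transition state the reacting atoms form a ring of five atoms.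

Does the new bond at sulfur build up as fast as the old one goes, and where between reactant and product does the saddle point lie? The optimised structure has 2.60 Å for C2-S9 and 2.10 Å for C8-O5 at the transition state. The carbon-oxygen bond starts from a C8-O5 distance of 1.42 Å at the reactant end of the path, and the new bond at sulfur ends at a C2-S9 distance of 1.84 Å at the product end of the path. By bond order is meant the Wiberg bond order in the IAO basis, by charge the IAO charge, at B3LYP-D3(BJ)/def2-SVP. At the saddle point the two bonds show a bond order of 0.19 for C2-S9 at the transition state and a bond order of 0.35 for C8-O5. C8-O5 has covered 64% of the way to its product bond order, while C2-S9 has covered 26% of the way to its product bond order. Along the path C2-S9 lags behind C8-O5. On average the two forming and breaking bonds stand at 45% of their change in bond order at the transition state, and the saddle point is central. The path runs in one stage.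

Which bond carries the motion across the saddle point? The structure has a single imaginary frequency of 334i cm-1, and of the stretching of the two forming and breaking bonds in the imaginary mode, C8-O5 makes up 85%. What happens to the charge on the atoms of the breaking bond? O5 holds -0.57 e on O5 at the reactant end of the path and -0.76 e on O5 at the transition state. C8 holds -0.07 e on C8 at the reactant end of the path and -0.16 e on C8 at the transition state.

How high is the climb, and where does the step end? The setting, unless another is named: electronic energy, ωB97M-V/def2-TZVP//B3LYP-D3(BJ)/def2-SVP, the gas phase; a barrier is measured from the minimum at the reactant end of the path. The calculation gives a barrier of 39.7 kcal/mol above the minimum at the reactant end of the path, in electronic energy at ωB97M-V/def2-TZVP//B3LYP-D3(BJ)/def2-SVP in the gas phase. The step closes with a -14.1 kcal/mol reaction energy between the minima at the two ends of the path, in electronic energy at ωB97M-V/def2-TZVP//B3LYP-D3(BJ)/def2-SVP in the gas phase.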